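The question is which bonds change in the step `C[C:3](=O)[N:1](C)/[CH:5]=[N:9]/c1cccc(C#N)c1>>C[C:3](=O)[N:9](c1cccc(C#N)c1)/[CH:5]=[N:1]/C`, and how high its barrier is.

Begin with the groups on the reacting atoms. N1 is bonded to three carbons as drawn: the carbon of its methyl group, the carbonyl carbon C3 of the acetyl group, and C5. C5 bears one hydrogen and a double bond to N9. Beyond C5, N9 has one substituent, a benzene ring with a cyano group meta to the nitrogen, and N9 also has a lone pair. N1 and N9 are both joined to C5, so the two nitrogens stand one atom apart, and in the reactant C3 is bonded to N1.

The product as drawn has the same atoms in another arrangement: N9 bears the acetyl group, the ring and C5, while N1 bears its methyl group and a double bond to C5. Neither side carries a formal charge, so the step is an isomerisation in which the acetyl group passes from one nitrogen to the other across C5.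

Now read off the bonds. C3-N9 forms and C3-N1 breaks. N1-C5 rises to a double bond, and C5-N9 drops to a single bond. The carbonyl oxygen and the methyl carbon of the acetyl group stay on C3 in both structures. The methyl group stays on N1, the ring stays on N9, and the cyano group is untouched. The two nitrogens exchange roles: N1 starts as the amide nitrogen and ends as an imine nitrogen, while N9 starts as the imine nitrogen and ends as the amide nitrogen.

What remains is the height of the barrier for this exchange. Each number in a solvent rests on single points at the gas-phase geometries, in electronic energy at B3LYP-D3(BJ)/def2-SVP, and is set against the gas phase; the barrier is counted from the minimum at the reactant end of the path; up to 0.5 kcal/mol counts as about the same. For the passage of the acetyl group the calculation gives a barrier of 36.3 kcal/mol in the gas phase. Acetonitrile lowers the barrier by 1.4 kcal/mol in the conductor-like model and lowers it by 1.6 kcal/mol in SMD. Toluene lowers the barrier by 0.7 kcal/mol in the conductor-like model and lowers it by 1.1 kcal/mol in SMD. In the conductor-like model the barrier comes out 0.7 kcal/mol lower in acetonitrile than in toluene. By charge is meant the IAO charge. The labelled atoms are the acetyl carbonyl carbon C3, the two nitrogens N1 and N9, and the carbon C5 between them: C3-N9 forms, C3-N1 breaks, N1-C5 rises to a double bond and C5-N9 drops to a single bond. At the transition state the labelled atoms bear about as much charge, signs aside, as at the reactant end of the path. Take 100 steps computed alike whose labelled atoms bear about as much charge, signs aside, at the transition state: acetonitrile in the conductor-like model lowers the barrier in 46 of them, leaves it about the same in 36 and raises it in 18; this step is among the 46 with the lower barrier; in SMD acetonitrile lowers this step's barrier.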